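What sits on the reacting atoms in `CC/[CH:6]=[CH:8]/[CH:7]=[CH2:2].C=CC(=O)[CH:4]=[CH2:5]>>C=CC(=O)[C@H:4]1[CH2:2][CH:7]=[CH:8][C@@H:6](CC)[CH2:5]1`? C6 carries the ethyl group, C4 carries the carbonyl group of the ketone, and C2 and C5 are methylene ends. As drawn, from left to right, this step is a Diels-Alder reaction. C2-C4 and C6-C5 form, so a ring of six carbons closes; C7-C8 rises to a double bond, while C2-C7, C8-C6 and C4-C5 each drop to a single bond.

What should that cost? The forecaster reasoned that the ketone would pull electron density out of C4-C5 and make that double bond a readier partner. It reasoned that the ethyl group would help the match slightly. It expected the ethyl group at C6 and the reactive geometry of the diene to add a small cost. And what should the step release? The forecaster expected the trade of two pi bonds for two sigma bonds to release much energy. It expected the lost conjugation between the ketone and one vinyl group to trim that gain slightly.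

How high is the barrier, and in what kind of energy? A number needs its terms stated first: unless the sentence names something else, read every energy as electronic energy at ωB97M-V/def2-TZVP on geometries from B3LYP-D3(BJ)/def2-SVP in the gas phase and every barrier as measured from the separated molecules. The bare electronic surface shows a barrier that comes to 14.7 kcal/mol in electronic energy above the separated molecules at ωB97M-V/def2-TZVP//B3LYP-D3(BJ)/def2-SVP in the gas phase. The blind forecast of 18.0 kcal/mol for the barrier in electronic energy above the separated molecules at ωB97M-V/def2-TZVP//B3LYP-D3(BJ)/def2-SVP in the gas phase lies 3.3 kcal/mol over the calculated value.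

What has this figure left out? Zero-point energy is the vibrational energy that a molecule retains even at absolute zero. Going from electronic energy to electronic energy with zero-point energy at B3LYP-D3(BJ)/def2-SVP in the gas phase raises the barrier, counted from the separated molecules, by 1.9 kcal/mol. With that term counted, the calculation arrives at a barrier that comes to 16.6 kcal/mol in electronic energy with zero-point energy above the separated molecules at ωB97M-V/def2-TZVP//B3LYP-D3(BJ)/def2-SVP in the gas phase. Does heat content change the answer? Next comes a barrier that comes to 15.7 kcal/mol in enthalpy above the separated molecules at ωB97M-V/def2-TZVP//B3LYP-D3(BJ)/def2-SVP in the gas phase.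

What happens once free energy enters? Going from electronic energy to free energy (harmonic, 1 atm) at B3LYP-D3(BJ)/def2-SVP in the gas phase raises the barrier, counted from the separated molecules, by 14.9 kcal/mol. The saddle point then shows a barrier that comes to 29.6 kcal/mol in free energy (harmonic, 1 atm) above the separated molecules at ωB97M-V/def2-TZVP//B3LYP-D3(BJ)/def2-SVP in the gas phase. How much hangs on the treatment of the low modes? The calculation answers with a barrier that comes to 30.3 kcal/mol in free energy (low modes after Grimme, 1 atm) above the separated molecules at ωB97M-V/def2-TZVP//B3LYP-D3(BJ)/def2-SVP in the gas phase. And the standard state? With the other standard state, the harmonic treatment yields a barrier that comes to 27.7 kcal/mol in free energy (harmonic, 1 M) above the separated molecules at ωB97M-V/def2-TZVP//B3LYP-D3(BJ)/def2-SVP in the gas phase. The Grimme treatment there yields a barrier that comes to 28.4 kcal/mol in free energy (low modes after Grimme, 1 M) above the separated molecules at ωB97M-V/def2-TZVP//B3LYP-D3(BJ)/def2-SVP in the gas phase.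

Where does the step lead? The path shows a -35.2 kcal/mol reaction energy in electronic energy between the minima at the two ends of the path at B3LYP-D3(BJ)/def2-SVP in the gas phase. It also shows a -38.7 kcal/mol reaction energy in electronic energy between the minima at the two ends of the path at ωB97M-V/def2-TZVP//B3LYP-D3(BJ)/def2-SVP in the gas phase. The step further has a -45.6 kcal/mol reaction energy in electronic energy between the separate, relaxed molecules of the two sides at ωB97M-V/def2-TZVP//B3LYP-D3(BJ)/def2-SVP in the gas phase. The blind forecast of -38.0 kcal/mol for the reaction energy in electronic energy between the separate, relaxed molecules of the two sides at ωB97M-V/def2-TZVP//B3LYP-D3(BJ)/def2-SVP in the gas phase lies 7.6 kcal/mol over the calculated value.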